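`OC[C:1](/[CH:9]=[CH:2]\[CH:5]=[CH2:4])=[CH2:8]>>OC[C:1]1=[CH:9][CH:2]=[CH:5][CH2:4][CH2:8]1`

`Oc1ccc([C:1](/[CH:9]=[CH:2]\[CH:5]=[CH2:4])=[CH2:8])cc1>>Oc1ccc([C:1]2=[CH:9][CH:2]=[CH:5][CH2:4][CH2:8]2)cc1`

Taken from left to right as drawn, the one reaction is a 6 pi electrocyclic ring closure and so is the other.

The hydroxymethyl member and the 4-hydroxyphenyl member share one carbon skeleton and one set of atom labels. On the left-hand side of each stands an open-chain triene, its chain running through C8, C1, C9, C2, C5 and C4, with double bonds between C1 and C8, between C9 and C2, and between C5 and C4; C8 and C4 are its two methylene ends. On the right-hand side of each stands a six-membered carbocycle with two double bonds in the ring. The new bond, absent on the left-hand side, joins C4 to C8 and closes this ring. C1-C8, C2-C9 and C4-C5 each drop to a single bond. C1-C9 and C2-C5 each rise to a double bond. The one group changed is the substituent on C1: the hydroxymethyl member carries a hydroxymethyl group, bound through its methylene carbon, and the 4-hydroxyphenyl member a 4-hydroxyphenyl group, bound through the ring carbon opposite the one bearing the hydroxyl. On both sides of each reaction the group sits directly on C1, an atom whose bonds change, and its oxygen lies further off.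

Both reaction energies are defined alike: the difference between the reactant and the product, each at its lowest located minimum, with the left-hand side subtracted; a difference of 1.0 kcal/mol or less is too close to call; above that, the lower reaction energy is the more negative or less positive one; reactants and products keep their gas-phase structures, and the solvent model is applied to these in a single-point calculation; the reaction energies compared are electronic ones, from the single level B3LYP-D3(BJ)/def2-SVP.

The hydroxymethyl member's reaction energy in the gas phase amounts to -20.1 kcal/mol, the 4-hydroxyphenyl member's to -21.4 kcal/mol: the 4-hydroxyphenyl member is lower in reaction energy by 1.3 kcal/mol.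

In a conductor-like polarizable continuum model of toluene the hydroxymethyl member shows a reaction energy of -20.0 kcal/mol, the 4-hydroxyphenyl member one of -21.4 kcal/mol; the two differ by 1.4 kcal/mol, with the 4-hydroxyphenyl member the lower.

The difference, the 4-hydroxyphenyl member's reaction energy less the hydroxymethyl member's, is what a formal exchange would cost or give: the 4-hydroxyphenyl member's reaction forwards together with the hydroxymethyl member's backwards.

As the medium changes, the hydroxymethyl member's reaction energy shifts by +0.1 kcal/mol, the 4-hydroxyphenyl member's by 0.0 kcal/mol; the difference between the two changes by 0.1 kcal/mol, from -1.3 kcal/mol to -1.4 kcal/mol.

For 108 pairs from 88 reactions of the class, a reaction energy shifts by 0.2 kcal/mol in the median, a difference by 0.1 kcal/mol (sizes only); eight in ten differences change by 0.3 kcal/mol at most; for the 81 pairs that can be ranked in the gas phase, the ranking in the conductor-like model of toluene is the same in 77, reversed in none and too close to call in 4; that count includes this pair.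

For one more pair from the class, the difference in the gas phase serves as the estimate in the conductor-like model of toluene, to within 0.3 kcal/mol eight times out of ten; of the 81 ranked pairs the ranking survives in 77; single reaction energies are shifted at least twice as much, 0.2 kcal/mol against 0.1 kcal/mol in the median; the counts compare one setting with the other and give no verdict on the continuum model.

This pair's own difference changes by 0.1 kcal/mol between the two settings, within the rule's 0.3 kcal/mol; the ranking is the same both times: the 4-hydroxyphenyl member lies lower in the gas phase and in the conductor-like model of toluene.

How often such an estimate holds was counted on some computed cases of the class; for further cases it may hold less often.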